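The two partners are `O[CH:5]=[O:7]` and `O[C:4]#[CH:9]`. In the first, C5 carries a hydrogen, a hydroxy group and the doubly bonded oxygen O7. In the second, C4 bears a hydroxy group and is triply bonded to C9, which carries only a hydrogen. The product `O[C:4]1=[CH:9][CH:5](O)[O:7]1` is a ring of four atoms, made of C4, C9, C5 and O7. To reach it, C5-C9 forms and O7-C4 forms. C5-O7 drops to a single bond, and C4-C9 drops to a double bond. Both hydroxy groups stay where they were.

From the structures alone the forecaster reasoned that a symmetric meeting of the two pi bonds would be disfavoured, so that polarity should decide the course. It reasoned that the hydroxy group on C4 would push electron density toward C9, and that C5 should be the electrophilic carbon of the other partner. The forecaster expected C9 to attack C5 ahead of the other contact. It pictured positive character growing on C4 and an alkoxide-like O7 that would then swing over to close the ring. The path was therefore expected to pass one saddle point but to run in two stages. The forecaster thought that the barrier should be raised by the small ring of the product and by charge separation that the gas phase would stabilise poorly. The saddle point was expected to lie near the middle of the bond changes.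

Two conventions come before any number. For the energies, what follows is electronic energy at B3LYP-D3(BJ)/def2-SVP in the gas phase wherever nothing else is named, with each barrier counted from the complex of the two partners. For the bonds, bond orders are Wiberg bond orders in the IAO basis.

The place to look on the way up is the pair of new contacts across the four reacting atoms: at 27% of the stretch of the path in which the bonds change the electronic energy at B3LYP-D3(BJ)/def2-SVP in the gas phase is 53.1 kcal/mol above the complex of the two partners, with C5-C9 at 2.11 Å (bond order 0.24), O7-C4 at 2.02 Å (0.17). The top of the profile is then located: the transition state comes at 36% of the stretch of the path in which the bonds change. Regarding that position, the blind forecast that the transition state would be central does not hold: judged by how far the bond changes have come, the transition state is early. The height of the saddle point comes out as a 55.6 kcal/mol barrier in electronic energy above the complex of the two partners at B3LYP-D3(BJ)/def2-SVP in the gas phase. Single-point energies on the same geometries give a 54.2 kcal/mol barrier in electronic energy above the complex of the two partners at ωB97M-V/def2-TZVP//B3LYP-D3(BJ)/def2-SVP in the gas phase. The blind forecast of 33.0 kcal/mol for the barrier in electronic energy above the complex of the two partners at B3LYP-D3(BJ)/def2-SVP in the gas phase came out 22.6 kcal/mol too low.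

Do the two new bonds develop one by one? Each has its own midpoint on the path: C5-C9 reaches half of its change at 43% of the stretch of the path in which the bonds change, and O7-C4 reaches half of its change at 50% of that stretch. On the sequence, the blind forecast that C5-C9 would change before O7-C4 along the path has the numbers leaning in its favour: they put C5-C9 ahead, though not by enough on every measure for a firm call. As to the number of stages, the forecast that the path would run in two stages does not hold: the path has a single stage.

What remains is the product end, where the ring atoms have settled close to their final distances: at 98% of the stretch of the path in which the bonds change the electronic energy at B3LYP-D3(BJ)/def2-SVP in the gas phase is 0.4 kcal/mol above the complex of the two partners, with C5-C9 at 1.57 Å (bond order 0.95), O7-C4 at 1.40 Å (0.99).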